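`CC[N:2]=[N+:1]=[N-:5].CC(C)C[C:7]#[CH:4]`

How high is the barrier of the step below, and how does the number change with the kind of energy quoted? The azide carries an ethyl group on N2, and its nitrogen chain runs from N2 through N1 to N5. The alkyne carries an isobutyl group on C7, and C4 bears a hydrogen. As drawn, the step is `CC[N:2]=[N+:1]=[N-:5].CC(C)C[C:7]#[CH:4]>>CC[n:2]1[n:1][n:5][c:7](CC(C)C)[cH:4]1`. As drawn, from left to right, this step is a 1,3-dipolar cycloaddition of an azide to an alkyne. Two bonds form, N2-C4 and N5-C7. The product has a five-membered ring with the ethyl group on N2 and the isobutyl group on C7.

The forecaster reasoned that neither substituent would polarise the reaction strongly. It thought that both partners would have to bend out of their linear shape, and that this distortion would be the main cost. The branched group should raise the barrier only mildly. The forecaster expected the reaction to run strongly downhill. It reasoned that a triple bond and a cumulated azide would give way to a ring with two new sigma bonds. It thought that the charge separation of the azide would be relieved. Alkyl substitution should change that driving force only slightly.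

The setting, unless another is named: electronic energy, ωB97M-V/def2-TZVP//B3LYP-D3(BJ)/def2-SVP, the gas phase, with a barrier measured from the separated molecules. The calculation finds the reacting atoms arranged in a ring of five atoms at the transition state, with a barrier of 20.1 kcal/mol at ωB97M-V/def2-TZVP//B3LYP-D3(BJ)/def2-SVP in the gas phase, in electronic energy, above the separated molecules. The blind forecast of 26.0 kcal/mol for the barrier in electronic energy above the separated molecules at ωB97M-V/def2-TZVP//B3LYP-D3(BJ)/def2-SVP in the gas phase proved 5.9 kcal/mol too high.

Next comes a barrier of 20.7 kcal/mol at ωB97M-V/def2-TZVP//B3LYP-D3(BJ)/def2-SVP in the gas phase, in electronic energy with zero-point energy, above the separated molecules. The following kind of energy brings a barrier of 20.4 kcal/mol at ωB97M-V/def2-TZVP//B3LYP-D3(BJ)/def2-SVP in the gas phase, in enthalpy, above the separated molecules. The same saddle point then stands at a barrier of 32.4 kcal/mol at ωB97M-V/def2-TZVP//B3LYP-D3(BJ)/def2-SVP in the gas phase, in free energy (harmonic, 1 atm), above the separated molecules. Going from electronic energy to free energy (harmonic, 1 atm) at B3LYP-D3(BJ)/def2-SVP in the gas phase raises the barrier, counted from the separated molecules, by 12.3 kcal/mol.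

The treatment of low modes after Grimme places the entropy of each vibration between that of a harmonic oscillator and that of a free rotor, closer to the rotor the softer the vibration, while zero-point energy and enthalpy stay harmonic. With that treatment, the step shows a barrier of 33.5 kcal/mol at ωB97M-V/def2-TZVP//B3LYP-D3(BJ)/def2-SVP in the gas phase, in free energy (low modes after Grimme, 1 atm), above the separated molecules. The standard state is the last choice, and it brings a barrier of 30.5 kcal/mol at ωB97M-V/def2-TZVP//B3LYP-D3(BJ)/def2-SVP in the gas phase, in free energy (harmonic, 1 M), above the separated molecules. The same choice with the Grimme treatment gives a barrier of 31.6 kcal/mol at ωB97M-V/def2-TZVP//B3LYP-D3(BJ)/def2-SVP in the gas phase, in free energy (low modes after Grimme, 1 M), above the separated molecules.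

The step ends in a -71.5 kcal/mol reaction energy at ωB97M-V/def2-TZVP//B3LYP-D3(BJ)/def2-SVP in the gas phase, in electronic energy, between the minima at the two ends of the path. The geometry method gives a -70.4 kcal/mol reaction energy at B3LYP-D3(BJ)/def2-SVP in the gas phase, in electronic energy, between the minima at the two ends of the path. The two sides also show a -74.5 kcal/mol reaction energy at ωB97M-V/def2-TZVP//B3LYP-D3(BJ)/def2-SVP in the gas phase, in electronic energy, between the separate, relaxed molecules of the two sides. The blind forecast of -63.0 kcal/mol for the reaction energy in electronic energy between the separate, relaxed molecules of the two sides at ωB97M-V/def2-TZVP//B3LYP-D3(BJ)/def2-SVP in the gas phase proved 11.5 kcal/mol too high.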